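Which bonds change between the labelled atoms in `COC[C:8](=[C:2]=[O:3])[C:7](C)=[O:9].C[C:6]#[CH:10]>>COC[c:8]1[c:2](=[O:3])[cH:10][c:6](C)[o:9][c:7]1C`, and what does the barrier of this step say for a next step of its class? As drawn, from left to right, this step is a [4+2] cycloaddition of an alpha-oxoketene with an alkyne to a 4H-pyran-4-one.

Two bonds have to be made, O9-C6 and C2-C10, and none has to be broken outright. The other changes are changes of bond order. In the alpha-oxoketene `COC[C:8](=[C:2]=[O:3])[C:7](C)=[O:9]`, the ketene unit runs from O3 through C2 to C8, and C2 is double-bonded to both O3 and C8. C8 carries two substituents: a methoxymethyl group and the acetyl group, whose carbonyl carbon is C7. C7 bears a methyl group and is double-bonded to O9, so O9, C7, C8 and C2 form an open four-atom chain with a double bond at each end. The alkyne `[CH:10]#[C:6]C` is propyne: C6 bears a methyl group, C10 bears a hydrogen, and a triple bond joins the two. O9 of the acetyl group bonds to C6, the carbon with the methyl group, and C2 of the ketene unit bonds to C10, the carbon with the hydrogen. Along the chain, O9-C7 drops to a single bond, C7-C8 rises to a double bond, and C8-C2 drops to a single bond. C6-C10 drops from a triple to a double bond. C2-O3 is drawn as a double bond on both sides. The product `COC[c:8]1[c:7](C)[o:9][c:6](C)[cH:10][c:2]1=[O:3]` has a new six-membered ring of O9, C6, C10, C2, C8 and C7, with O9 as its ring oxygen and O3 as the carbonyl oxygen on C2.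

Both barriers are electronic energies in the gas phase, counted from the separated molecules, on geometries from B3LYP-D3(BJ)/def2-SVP. +4.0 kcal/mol: by so much this step's barrier moves from B3LYP-D3(BJ)/def2-SVP, 13.4 kcal/mol, to B3LYP-D3(BJ)/def2-TZVP, 17.4 kcal/mol. Its class, 127 steps computed alike, has a median of +3.4 kcal/mol for that change, with eight of ten from +2.9 kcal/mol to +4.1 kcal/mol: this step lies inside that span. What to allow for on a next step of this class computed alike: 0.7 kcal/mol around the barrier at B3LYP-D3(BJ)/def2-SVP with the class's median added, as in eight of ten or more of these steps. This step's own sum, 16.8 kcal/mol, misses its barrier at B3LYP-D3(BJ)/def2-TZVP by 0.6 kcal/mol: within the allowance; without the median added the miss is 4.0 kcal/mol; this step is one of the 127 steps counted.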